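Student: Which bonds change in this step, and what margin do I keep on its barrier?

Tutor: Begin with the groups on the reacting atoms, as the reaction is drawn: `Cc1ccc(C(C)(C)[S@H+:2][SiH2-:5])cc1>>Cc1ccc(C(C)(C)[S:2][SiH3:5])cc1`. The step drawn here, read from left to right, is a shift of a hydrogen from sulfur to silicon in the Lewis adduct of a silylene with a single thiol molecule, the second half of the insertion into the S-H bond, computed in the gas phase. In the reactant, S2 carries a formal positive charge and Si5 a formal negative charge, and these two atoms are bonded to each other. S2 has three partners: H2, Si5 and a carbon. That carbon bears two methyl groups and a benzene ring, and the ring carries a further methyl group in the para position. Si5 has two hydrogens and S2 as its partners, and H2 is not yet among them. The Si5-H2 bond forms and the S2-H2 bond breaks, as H2 passes from S2 to Si5. The product is a neutral molecule with no formal charge on either atom. In it, S2 has two partners, the carbon and Si5, while Si5 bears three hydrogens, the former H2 among them. Nothing was optimised in a solvent model: the gas-phase geometries are kept, and the energy in such a model is computed on them as they are; every barrier here is an electronic energy at B3LYP-D3(BJ)/def2-SVP; every barrier is taken from the reactant at its lowest located minimum. From the gas phase to a conductor-like polarizable continuum model of toluene this step's barrier goes from 18.1 kcal/mol to 19.9 kcal/mol; the shift with the change of medium is +1.8 kcal/mol. In the class as counted, 141 steps, the same change of medium shifts the barrier by +2.0 kcal/mol in the median, and by +1.5 kcal/mol to +2.4 kcal/mol in eight of ten; this step, itself not counted, lies within that span. Turning to a further step of this class, the class's rule gives that step's barrier in the conductor-like model of toluene as the one in the gas phase plus 2.0 kcal/mol, in most cases within 0.5 kcal/mol, the farthest that the span runs from its median; no error of a continuum model is in that margin, only the spread of the shift. Carried out on this step, the rule gives 18.1 kcal/mol plus 2.0 kcal/mol, that is 20.1 kcal/mol; computed in the conductor-like model of toluene, the barrier is 19.9 kcal/mol, so that 0.2 kcal/mol lies between the two, inside the margin; had nothing been added, 1.8 kcal/mol would lie between the two.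

How often such an estimate holds was counted on some computed cases of the class; for further cases it may hold less often.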